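The bonds that have to be made and broken are named by the atom labels of the reaction as drawn: `C[c:2]1[n:8][n:7][cH:5][n:4][n:11]1.COC(=O)[CH:10]=[CH2:6]>>COC(=O)[C@@H:10]1[C@H:5]2[N:7]=[N:8][C@:2](C)([N:11]=[N:4]2)[CH2:6]1`. On the left stand the azine `C[c:2]1[n:8][n:7][cH:5][n:4][n:11]1` and the alkene `COC(=O)[CH:10]=[CH2:6]`; on the right stands the bicyclic product `COC(=O)[C@@H:10]1[C@H:5]2[N:7]=[N:8][C@:2](C)([N:11]=[N:4]2)[CH2:6]1`. The step drawn here, read from left to right, is a Diels-Alder reaction of an azine with an alkene.

Two bonds form, C2-C6 and C5-C10, and each joins an atom of the azine ring to an atom of the alkene. Nothing is severed outright: every atom keeps the neighbours it has in the reactants, and the remaining changes are changes of bond order. In the alkene, C6-C10 drops to a single bond. In the azine ring, C2-N11, C2-N8, N4-C5 and N7-C5 each drop to a single bond, while N11-N4 and N8-N7 each rise to a double bond.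

The azine is a six-membered ring of four nitrogen atoms and two carbon atoms. Its two carbons, C2 and C5, are linked through N8 and N7 along one side of the ring and through N11 and N4 along the other. C2 carries the methyl group and C5 carries one hydrogen. The ring neighbours of both carbons are nitrogen atoms: N8 and N11 at C2, N7 and N4 at C5.

The alkene has its double bond between C10 and C6. C10 carries the ester group, a methyl ester attached through its carbonyl carbon, and one hydrogen. C6 is a methylene end with two hydrogens. The drawing fixes the pairing of the atoms: the methyl-bearing C2 is joined to the methylene end C6, and the hydrogen-bearing C5 is joined to the ester-bearing C10.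

In the product, C2 and C5 are the two bridgeheads, linked by three bridges of two atoms each: N8 and N7, N11 and N4, and C6 and C10. Two of these bridges are nitrogen-nitrogen double bonds, and the third is a saturated two-carbon bridge. C2 has four neighbours and no hydrogen: the methyl carbon, N8, N11 and C6. C5 keeps its hydrogen and is bonded to N7, N4 and C10. All four nitrogen atoms remain in the product.

Energies are electronic, at B3LYP-D3(BJ)/def2-SVP in the gas phase, counted from the complex of the two partners; how far a bond has come means the share made of its change in Wiberg bond order between the path's two ends. 18.4 kcal/mol is the barrier, -12.3 kcal/mol the reaction energy. At the saddle point C2-C6 measures 2.10 Å (bond order 0.40) and C5-C10 measures 2.15 Å (bond order 0.35). There the two forming bonds have come 40% of their way on the mean; in its class, 210 steps computed alike, the median is 42% and eight of ten lie between 39% and 44%: this step lies at the lower edge of that span, within a point of its end. Cut in two at their median reaction energy, -7.0 kcal/mol, these steps part so: the more downhill half has its saddle points at a median of 41%, the other half at 43%: in this class the bonds have come less far at the saddle points of the more downhill steps; this step is of the more downhill half. Beside two other classes computed alike, from the most downhill on, each with its median reaction energy and the median of how far the bonds have come at its saddle points: 274 steps of the kind a retro-Diels-Alder loss of dinitrogen from a 3,6-dihydropyridazine to a diene: -31.5 kcal/mol, 38%; 2,117 steps of the kind a Claisen-type [3,3]-sigmatropic rearrangement of an allyl vinyl or allyl aryl ether, sulfide or amine: -16.3 kcal/mol, 44%; this step's own class, 210 steps: -7.0 kcal/mol, 42%. In this step's class the bonds have come within 3 points of the class's median in eight of ten or more of the steps: so much to allow for on a next step of the class; less far the more downhill that next step is. For steps of this kind the more reliable ωB97M-V/def2-TZVP puts the reaction energy about 6 kcal/mol lower than B3LYP-D3(BJ)/def2-SVP does, which would make it about -18 kcal/mol for this step. At ωB97M-V/def2-TZVP the median reaction energy for this step's class would be about -13 kcal/mol in place of -7.0 kcal/mol.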